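The reactant `C[NH:7][CH2:1][N:4](C)[CH:5]=O` is a short chain in which one methylene carbon, C1, links two nitrogen atoms. N7 is a secondary amine nitrogen that carries a methyl group and one hydrogen. N4 carries a methyl group and the formyl carbon C5, whose oxygen stays on it throughout. The products are `C[N:4]=[CH2:1]` and `C[NH:7][CH:5]=O`. Comparing the two sides of `C[NH:7][CH2:1][N:4](C)[CH:5]=O>>C[N:4]=[CH2:1].C[NH:7][CH:5]=O`, the formyl group has moved from one nitrogen to the other. N7-C5 forms, N4-C5 breaks, C1-N7 breaks, and C1-N4 rises to a double bond. The hydrogen on N7 remains where it is drawn. The reacting atoms N7, C1, N4 and C5 form a ring of four atoms at the transition state.

A forecaster who saw only these structures reasoned as follows. It thought that a ring of this size would be costly to reach. The forecaster argued that the formyl carbon of an amide should be a reluctant partner for attack, since the lone pair on N4 was thought to be shared with the carbonyl group. The forecaster judged the amine nitrogen to be a good nucleophile, and it reasoned that the absence of any proton shift should spare further cost. From these points it expected a high barrier. On the sequence, the forecaster pictured attack of N7 on C5 as the opening event, with release of C1 from N7 expected only afterwards. It reasoned that cleavage of C1-N7 at the outset would create ion-like fragments, which the medium should disfavour. The forecaster concluded that the path would run in two stages through a single transition state. The forecaster assumed a reaction energy close to zero or somewhat positive, so the transition state should lie centrally.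

Two conventions apply to what follows: energies are given in electronic energy at B3LYP-D3(BJ)/def2-SVP in the gas phase, unless something else is named, and a barrier is counted from the minimum at the reactant end of the path, and charges are IAO charges and bond orders are Wiberg bond orders in the IAO basis.

The path is followed here from the reactant end, with attention to the distance between N7 and C5 and to the two bonds that are to be given up. 26% into the stretch of the path in which the bonds change, the electronic energy at B3LYP-D3(BJ)/def2-SVP in the gas phase stands at 30.8 kcal/mol above the minimum at the reactant end of the path; N7-C5 is 2.02 Å long (bond order 0.24), N4-C5 is 1.48 Å long (0.94), C1-N7 is 1.47 Å long (0.98). The next matter is the top of the profile. The calculation gives a barrier in electronic energy above the minimum at the reactant end of the path at B3LYP-D3(BJ)/def2-SVP in the gas phase that comes to 61.0 kcal/mol. A single-point evaluation on the same geometry yields a barrier in electronic energy above the minimum at the reactant end of the path at ωB97M-V/def2-TZVP//B3LYP-D3(BJ)/def2-SVP in the gas phase that comes to 61.6 kcal/mol. With regard to this height, the blind forecast of 33.0 kcal/mol for the barrier in electronic energy above the minimum at the reactant end of the path at B3LYP-D3(BJ)/def2-SVP in the gas phase lies 28.0 kcal/mol under the calculated value.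

Where along the stretch does this maximum stand? The transition state comes at 65% of the stretch of the path in which the bonds change. The blind forecast that the transition state would be central holds: judged by how far the bond changes have come, the transition state is central.

What remains to inspect is the far end of the stretch, where the same three contacts can be read again. 100% into the stretch of the path in which the bonds change, the electronic energy at B3LYP-D3(BJ)/def2-SVP in the gas phase stands at 31.6 kcal/mol above the minimum at the reactant end of the path; N7-C5 is 1.39 Å long (bond order 1.13), N4-C5 is 2.39 Å long (0.05), C1-N7 is 2.42 Å long (0.03).

Two questions concern the way the bond changes are distributed over the path. As to the form of the profile, the blind forecast that the path would run in two stages does not hold: the path runs in one stage. Concerning the sequence of the new bond and the methylene-amine cleavage, the forecast that N7-C5 would change before C1-N7 along the path has the numbers leaning in its favour: they put N7-C5 ahead early in the stretch, though not by enough on every measure for a firm call.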